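The reaction as drawn is `C(/[CH:1]=[CH:2]/C(c1c(cc(cc1)C(C)C)C(C)C)=O)(=O)Nc1ccccc1.[cH:5]1[cH:9][cH:7][cH:8]o1>>c1(C(C)C)cc(c(C([C@@H:2]2[C@H:5]3[CH:9]=[CH:7][C@H:8](O3)[C@H:1]2C(Nc2ccccc2)=O)=O)cc1)C(C)C`. On the left the substrate carries a double bond between C1 and C2, with a ketone carbonyl on C2 and an amide carbonyl on C1. The ketone also bears a benzene ring with two isopropyl groups, and the amide nitrogen bears a phenyl group. The furan is a five-membered ring with one oxygen. C5 and C8 stand next to that oxygen, with C9 and C7 between them. In the product C2 is bonded to C5 and C1 is bonded to C8. The oxygen now bridges C5 and C8, and C9 and C7 share a double bond, while C1-C2, C5-C9 and C7-C8 have become single bonds. The reaction is a Diels-Alder reaction.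

What would someone expect from these structures? The forecaster had the drawings, the changing bonds, the method and the questions, but no number. The forecaster reasoned that the ketone would pull harder than the amide carbonyl because nitrogen donation would damp the amide. The forecaster thought the ortho isopropyl group would twist the ring away and preserve that pull. It reasoned that the empty orbital would have its larger coefficient on the carbon beta to the ketone. The forecaster concluded that this carbon was C1 and that C1 would be the more electrophilic end. The forecaster expected C8 to attack it first. The aroyl group on C2 was thought to hold back the C2-C5 bond further. An asynchronous transition state should arise, with C1-C8 short and C2-C5 long.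

How high should the barrier be? The forecaster reasoned that the two acceptor groups on the alkene would lower it. It argued that the loss of aromatic stabilisation in the furan would push the other way. It thought the same of the missing stabilisation of a polarised transition state in the gas phase. It also expected the attraction within the associated partners to raise the barrier.

How high is it? The origin of both energies and geometries is a neural network potential, OrbMol v2. The potential was fitted to ωB97M-V/def2-TZVPD. Energies and geometries both carry a correction from a small network trained on similar steps at the potential's target DFT level. Barriers are counted from the complex of the two partners, in gas-phase electronic energy. The calculation gives a 21.1 kcal/mol barrier. The blind forecast of 22.0 kcal/mol for the barrier turned out 0.9 kcal/mol too high. The barrier is counted from one arrangement and conformer of the partners, and a lower one is not ruled out.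

How does the product stand against the reactants? For the whole step there is a reaction energy that comes to -8.0 kcal/mol from the first minimum to the last.

What do the changing bonds look like at the saddle point? Bond orders (Wiberg) and charges come from GFN2-xTB. The two new bonds show a bond order of 0.37 for C2-C5 at the saddle and a bond order of 0.37 for C1-C8. The double bond of the substrate shows a bond order of 1.39 for C2-C1. Within the furan ring the computed structure shows a bond order of 1.29 for C5-C9, a bond order of 1.57 for C9-C7 and a bond order of 1.29 for C7-C8. Between the partners, the furan has given up electron density at the saddle point, and the substrate has taken up electron density at the saddle point.

The final question concerns the lengths of the new bonds. The product has C2-C5 measuring 1.57 Å in the path's last minimum and C1-C8 at 1.57 Å at the path's end. The saddle point has C2-C5 measuring 2.09 Å. The forecast of 2.50 Å for C2-C5 lay 0.41 Å too long. The other new bond shows a C1-C8 distance of 2.11 Å at the transition state. The forecast of 2.05 Å for C1-C8 lay 0.06 Å too short.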